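The step is drawn as `COc1cs[c:1]([N:2]=[N+:4]=[N-:5])[n:9]1>>COc1cs[c:1]2[n:2][n:4][n:5][n:9]12`. In the reactant the azide chain N2, N4, N5 stands on C1, the ring carbon between the sulfur and N9, and the methoxy group sits on the ring carbon next to N9. The one bond that forms is N9-N5. The product carries a second five-membered ring, fused to the first.

As drawn, from left to right, this step is an azide-tetrazole ring closure.

From the structures alone, the forecaster reasoned that the methoxy group would push electron density onto N9, which is probably mistaken, as the group donates mainly to the ring CH carbon and withdraws from N9 by induction. On the forecaster's premise, N9 should be the better donor toward N5, and that should lower the barrier somewhat. The forecaster reasoned that the azide would resist bending, and that this would cost energy on the way to the saddle point. The forecaster judged that the new tetrazole ring would weigh against what the thiazole ring and the azide would give up. It expected the methoxy group to favour the closed form by raising the basicity of N9, a premise that is probably mistaken too, as a methoxy group next to a ring nitrogen usually makes that nitrogen less basic, at least in solution. The forecaster concluded that the closed form would lie below the open azide.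

What follows is electronic energy at ωB97M-V/def2-TZVP on geometries from B3LYP-D3(BJ)/def2-SVP in the gas phase wherever nothing else is named, with each barrier counted from the reactant at its lowest located minimum. The calculation places the saddle point at a barrier of 23.5 kcal/mol in electronic energy above the reactant at its lowest located minimum at ωB97M-V/def2-TZVP//B3LYP-D3(BJ)/def2-SVP in the gas phase. The blind forecast of 22.0 kcal/mol for the barrier in electronic energy above the reactant at its lowest located minimum at ωB97M-V/def2-TZVP//B3LYP-D3(BJ)/def2-SVP in the gas phase came out 1.5 kcal/mol too low, which counts as a hit.

That figure is one of several for the same saddle point. The next kind of energy brings a barrier of 23.0 kcal/mol in electronic energy with zero-point energy above the reactant at its lowest located minimum at ωB97M-V/def2-TZVP//B3LYP-D3(BJ)/def2-SVP in the gas phase. On the geometry's own terms, going from electronic energy to electronic energy with zero-point energy at B3LYP-D3(BJ)/def2-SVP in the gas phase moves the barrier, counted from the reactant at its lowest located minimum, by 0.5 kcal/mol, which counts as about the same.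

The enthalpy of activation is the enthalpy difference between saddle point and reactant, which takes in zero-point energy, thermal energy and the pressure-volume term. For this closure the figure is a barrier of 22.4 kcal/mol in enthalpy above the reactant at its lowest located minimum at ωB97M-V/def2-TZVP//B3LYP-D3(BJ)/def2-SVP in the gas phase. Going from electronic energy to enthalpy at B3LYP-D3(BJ)/def2-SVP in the gas phase lowers the barrier, counted from the reactant at its lowest located minimum, by 1.1 kcal/mol.

Free energy comes next, with a barrier of 23.7 kcal/mol in free energy (harmonic, 1 atm) above the reactant at its lowest located minimum at ωB97M-V/def2-TZVP//B3LYP-D3(BJ)/def2-SVP in the gas phase. Going from electronic energy to free energy (harmonic, 1 atm) at B3LYP-D3(BJ)/def2-SVP in the gas phase moves the barrier, counted from the reactant at its lowest located minimum, by 0.3 kcal/mol, which counts as about the same. The treatment of the low modes yields a barrier of 23.7 kcal/mol in free energy (low modes after Grimme, 1 atm) above the reactant at its lowest located minimum at ωB97M-V/def2-TZVP//B3LYP-D3(BJ)/def2-SVP in the gas phase. A change of standard state yields a barrier of 23.7 kcal/mol in free energy (harmonic, 1 M) above the reactant at its lowest located minimum at ωB97M-V/def2-TZVP//B3LYP-D3(BJ)/def2-SVP in the gas phase. Both changes applied at once yield a barrier of 23.7 kcal/mol in free energy (low modes after Grimme, 1 M) above the reactant at its lowest located minimum at ωB97M-V/def2-TZVP//B3LYP-D3(BJ)/def2-SVP in the gas phase.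

The remaining question is what the barrier does when the method changes and the structures stay. Keeping the structures of the saddle point and of the minima on both sides as B3LYP-D3(BJ)/def2-SVP gave them, the barrier in electronic energy above the reactant at its lowest located minimum in the gas phase is 25.9 kcal/mol at B3LYP-D3(BJ)/def2-SVP, 22.3 kcal/mol at B3LYP-D3(BJ)/6-31G(d), 24.7 kcal/mol at M06-2X/6-31G(d), 26.5 kcal/mol at ωB97X-D/def2-SVP and 23.5 kcal/mol at ωB97M-V/def2-TZVP. Taking these in turn, going from B3LYP-D3(BJ)/def2-SVP to B3LYP-D3(BJ)/6-31G(d)//B3LYP-D3(BJ)/def2-SVP, in electronic energy in the gas phase, lowers the barrier, counted from the reactant at its lowest located minimum, by 3.5 kcal/mol. Next, going from B3LYP-D3(BJ)/def2-SVP to M06-2X/6-31G(d)//B3LYP-D3(BJ)/def2-SVP, in electronic energy in the gas phase, lowers the barrier, counted from the reactant at its lowest located minimum, by 1.1 kcal/mol. Then, going from B3LYP-D3(BJ)/def2-SVP to ωB97X-D/def2-SVP//B3LYP-D3(BJ)/def2-SVP, in electronic energy in the gas phase, moves the barrier, counted from the reactant at its lowest located minimum, by 0.7 kcal/mol, which counts as about the same.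

The step leads to the closed bicyclic product. The path ends with a reaction energy of 3.9 kcal/mol in electronic energy between the minima at the two ends of the path at ωB97M-V/def2-TZVP//B3LYP-D3(BJ)/def2-SVP in the gas phase. The same two minima also show a reaction energy of 10.5 kcal/mol in electronic energy between the minima at the two ends of the path at B3LYP-D3(BJ)/def2-SVP in the gas phase. The two sides give a reaction energy of 3.0 kcal/mol in electronic energy between the separate, relaxed molecules of the two sides at ωB97M-V/def2-TZVP//B3LYP-D3(BJ)/def2-SVP in the gas phase. The blind forecast of -4.0 kcal/mol for the reaction energy in electronic energy between the separate, relaxed molecules of the two sides at ωB97M-V/def2-TZVP//B3LYP-D3(BJ)/def2-SVP in the gas phase came out 7.0 kcal/mol too low.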